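Start with what the forecaster could see: two structures and the bonds that change between them. What could it not see? Any number from the calculation. You get the same view now. Here is the reaction as drawn: `[CH2:5]=[NH+:6][CH2-:4].COc1ccc([C:9]#[CH:8])cc1>>COc1ccc([C:9]2=[CH:8][CH2:5][NH:6][CH2:4]2)cc1`. As drawn, from left to right, this step is a 1,3-dipolar cycloaddition of an azomethine ylide to an alkyne. Partner A is `[CH2:5]=[NH+:6][CH2-:4]`, which bears C4, C5 and N6, and partner B is `[CH:8]#[C:9]c1ccc(OC)cc1`, which bears C8 and C9. Look at partner B and you find the methoxyphenyl ring on C9 and one hydrogen on C8. Look at partner A and you find a positive nitrogen, N6, between two carbon ends, C4 and C5. Two bonds form, C5-C8 and C4-C9, and a five-membered ring closes.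

What would you make of that? The forecaster reasoned that partner A was symmetric and that any unevenness would come from partner B. It reasoned, mistakenly, that the oxygen lone pair pushed electron density onto C9 (resonance in fact sends it to C8) and, from that false premise, that C8 would accept the incoming carbon end more willingly. The forecaster argued that the aryl ring would also stabilise developing charge at C9. The forecaster thought that C8, with its single hydrogen, would be easier to approach than the aryl-bearing C9. So C5-C8 should be noticeably shorter than C4-C9, with both still long.

And the energy? The forecaster reasoned that trading two pi bonds for two sigma bonds and a ring would make the closure strongly exothermic. It judged partner A to be highly reactive. It concluded that the barrier should be low and that the transition state should be early, with long forming bonds.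

Now the calculation. The setting, unless another is named: electronic energy with zero-point energy, ωB97M-V/def2-TZVP//B3LYP-D3(BJ)/def2-SVP, the gas phase, with a barrier measured from the complex of the two partners. How does the path run? The path runs in one stage, over a saddle point with a single imaginary frequency of 290i cm-1. How high is the climb? The calculation gives a 5.6 kcal/mol barrier at ωB97M-V/def2-TZVP//B3LYP-D3(BJ)/def2-SVP in the gas phase, in electronic energy with zero-point energy, above the complex of the two partners. The blind forecast of 8.0 kcal/mol for the barrier in electronic energy with zero-point energy above the complex of the two partners at ωB97M-V/def2-TZVP//B3LYP-D3(BJ)/def2-SVP in the gas phase proved 2.4 kcal/mol too high. The step as a whole comes to a -78.8 kcal/mol reaction energy at ωB97M-V/def2-TZVP//B3LYP-D3(BJ)/def2-SVP in the gas phase, in electronic energy with zero-point energy, between the minima at the two ends of the path.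

What does it cost the partners to reach the saddle point? The electronic distortion energy of partner A at B3LYP-D3(BJ)/def2-SVP in the gas phase, 4.4 kcal/mol, and that of partner B, 5.3 kcal/mol, are about the same. Next comes an electronic interaction energy of -9.7 kcal/mol between the two distorted partners at the transition state at B3LYP-D3(BJ)/def2-SVP in the gas phase. And the frontier orbitals? The gap from the HOMO of partner B to the LUMO of partner A at B3LYP-D3(BJ)/def2-SVP, 6.0 eV, is larger than the gap from the HOMO of partner A to the LUMO of partner B at B3LYP-D3(BJ)/def2-SVP, 3.6 eV.

Now the geometry. The optimised structure has C5-C8 at 2.43 Å at the transition state. The forecast of 2.20 Å for C5-C8 proved 0.23 Å too short. Turn to the other forming bond and you read C4-C9 at 2.60 Å. The forecast of 2.45 Å for C4-C9 proved 0.15 Å too short, which counts as a hit. For scale, the closed ring has C5-C8 at 1.51 Å at the product end of the path and C4-C9 at 1.52 Å.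

By bond order is meant the Wiberg bond order in the IAO basis, by charge the IAO charge, at B3LYP-D3(BJ)/def2-SVP. With that in hand, how far has the electronic change gone? Inside partner A you find C5-N6 with a bond order of 1.33 at the transition state and N6-C4 with a bond order of 1.39. Inside partner B you find C8-C9 with a bond order of 2.60. For the new bonds, the calculation reports a synchronicity of 0.84 at the transition state. C5-C8 stands at 21% of its change in bond order at the transition state, and C4-C9 stands at 15% of its change in bond order. The two forming bonds have made 18% of their change in bond order on average. The blind forecast that the transition state would be early holds: the transition state is early.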